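Exam question: follow the reaction `COC(=O)[C:5]#[N+:3][N-:2]C.CN(C)[C:8]#[N:4]>>COC(=O)[c:5]1[n:3][n:2](C)[c:8](N(C)C)[n:4]1` from its reactants to its product, and state where the transition state lies, how high it stands and in what sequence the new bonds appear.

The answer starts from the ring of atoms in which the bonds change, and that ring has five members: C5, N3 and N2 come from `C[N-][N+]#CC(=O)OC`, while C8 and N4 come from `CN(C)C#N`. As drawn, from left to right, this step is a 1,3-dipolar cycloaddition of a nitrile imine to a cyano group.

Reading along the chain of the first molecule, C5 carries the ester group and is drawn with a triple bond to N3, which bears the formal positive charge. N3 is joined by a single bond to N2, which bears the formal negative charge and a methyl group. In the second molecule, C8 carries the dimethylamino group and is drawn with a triple bond to N4.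

The drawing therefore fixes the atoms that must meet: C5 and N2 are the two ends of the three-atom chain, and C8 and N4 are the two atoms of the cyano group. Two bonds form, C5-N4 and N2-C8. The product `COC(=O)[c:5]1[n:4][c:8](N(C)C)[n:2](C)[n:3]1` holds a five-membered ring with the ester group on C5, the methyl group on N2 and the dimethylamino group on C8. In that ring N4 lies between C5 and C8, and N3 lies between C5 and N2. C5-N3 and N4-C8, drawn as triple bonds in the reactants, stand as ring bonds in the product.

Two conventions apply from here on. Throughout, unless the sentence names something else, read every energy as electronic energy at B3LYP-D3(BJ)/def2-SVP in the gas phase and every barrier as measured from the complex of the two partners. Likewise, charges are IAO charges and bond orders are Wiberg bond orders in the IAO basis.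

Where does the transition state lie? The transition state is reached at 16% of the stretch of the path in which the bonds change. The bonds to look at there are C5-N4 and N2-C8: at 16% of the stretch of the path in which the bonds change, the electronic energy at B3LYP-D3(BJ)/def2-SVP in the gas phase is 12.2 kcal/mol above the complex of the two partners, with C5-N4 at 2.02 Å (bond order 0.30), N2-C8 at 2.81 Å (0.06).

How high is the barrier? The calculation gives a barrier that comes to 12.2 kcal/mol in electronic energy above the complex of the two partners at B3LYP-D3(BJ)/def2-SVP in the gas phase. Beside it stands a barrier that comes to 14.2 kcal/mol in electronic energy above the complex of the two partners at ωB97M-V/def2-TZVP//B3LYP-D3(BJ)/def2-SVP in the gas phase.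

Which new bond has come further at the transition state? At the transition state, C5-N4 is further along than N2-C8. How far have the two forming bonds come there? At the transition state the two forming bonds stand, on average, at 14% of their change in bond order; under 40% counts as early and over 60% as late, so it is early; the per cent of the stretch measures something else, the place on the way.

Do the bonds change together or one after the other? Along the path C5-N4 changes before N2-C8. At what place on the path has each bond made half of its change? C5-N4 has made half of its change by 29% of the stretch of the path in which the bonds change, and N2-C8 has made half of its change by 78% of that stretch. The path runs in two stages through a single transition state, with no minimum between them.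

N2-C8 is the bond to watch next, beside C5-N4: at 98% of the stretch of the path in which the bonds change, the electronic energy at B3LYP-D3(BJ)/def2-SVP in the gas phase is 50.6 kcal/mol below the complex of the two partners, with C5-N4 at 1.36 Å (bond order 1.26), N2-C8 at 1.53 Å (1.07).

The path goes on beyond the point at 98% of that stretch: the energy there is still 22.9 kcal/mol above the minimum at the product end of the path. The step has a reaction energy that comes to -73.5 kcal/mol in electronic energy between the minima at the two ends of the path at B3LYP-D3(BJ)/def2-SVP in the gas phase.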